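A: Take the reactant `[CH3:10][CH2:12][O:9][C@H:8]1[CH2:7][C@H:5]1C`. C8 is a ring carbon that carries one hydrogen, H8, and the ethoxy group through O9. C5, next to it in the three-membered ring, carries the methyl group, and C7 is the ring methylene. In the ethoxy group, C12 is bonded to O9, and C10 is the terminal carbon with its hydrogens H10a and H10b.

B: Which bonds can change from there?

A: Three channels are on the table. Channel 3 is drawn as `CC[O:9][C@H:8]1C[C@H:5]1C>>CC[O+:9]=[C-:8]C[CH2:5]C`. C8-C5 and C8-H8 break, C5-H8 forms, and O9-C8 rises to a double bond. Channel 1 is drawn as `C[C@@H]1C[C@@H:8]1[O:9][CH2:12][CH3:10]>>[CH2:10]=[CH2:12].[H][H].C[C@@H]1C[C:8]1=[O:9]`. H10b-H8 forms, while C10-H10b, C12-O9 and C8-H8 break. C10-C12 and O9-C8 each rise to a double bond. Channel 2 is drawn as `C[C@@H]1[CH2:7][C@@H:8]1[O:9][CH2:12][CH3:10]>>C[C@H]([CH2:7][CH2:10][CH3:12])[CH:8]=[O:9]`. C10-C7 and C12-H10a form, while C10-H10a, C12-O9 and C8-C7 break, and O9-C8 rises to a double bond.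

B: What would one expect from the structures alone?

A: The forecaster reasoned that the oxygen on C8 would stabilise the divalent carbon left in channel 3. It expected that channel 3 would have the smallest barrier of the three. The forecaster expected that awkward motion of the ethyl chain across the ring would put channel 2 above channel 3. The forecaster reasoned that pairing the distant hydrogens H8 and H10b would need a cramped saddle point of high energy. It expected that channel 1 would have the largest barrier. Barriers are counted from the reactant as the data set optimised it; unless something else is named they are given in electronic energy, in the gas phase, at ωB97X-D3/def2-TZVP. The energies at ωB97X-D3/def2-TZVP are those of the data set of Grambow, Pattanaik and Green; the set checked for each saddle point that the motion of the imaginary mode fits the bonds that change and reports no path followed down from any of them; bond orders, charges and any energy named at B3LYP-D3(BJ)/def2-SVP are ours, on the data set's geometries. The blind forecast that the barriers would rise in the order channel 3, channel 2 and channel 1 does not hold: in rising order of the barrier in electronic energy at ωB97X-D3/def2-TZVP in the gas phase (above the reactant as the data set optimised it): channel 3, 59.0 kcal/mol; channel 1, 91.6 kcal/mol; channel 2, 99.6 kcal/mol.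

B: What does each saddle point look like, channel 3 to begin with?

A: C8, C5 and H8 form a ring of three atoms at the saddle point, and O9-C8 lies outside it. By bond order is meant the Wiberg bond order in the IAO basis, at B3LYP-D3(BJ)/def2-SVP on the data set's geometries. The calculation has C5-H8 at 1.36 Å and C8-H8 at 1.29 Å and C8-C5 at 1.90 Å at the transition state of channel 3. C8-H8 at the transition state of channel 3, 1.29 Å, is shorter than C5-H8, 1.36 Å. On how far each has come: C5-H8 has made 39% of its change in bond order at the transition state of channel 3, C8-H8 has made 41% of its change in bond order, and C8-C5 has made 45% of its change in bond order.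

B: And channel 1, with its pair of hydrogens?

A: There the reacting atoms form a ring of six atoms at the saddle point: C8, H8, H10b, C10, C12 and O9. The optimised structure has H10b-H8 at 0.88 Å and C10-H10b at 1.50 Å and C12-O9 at 2.25 Å and C8-H8 at 1.43 Å at the transition state of channel 1. On the carbon side of the two hydrogens: C10-H10b has made 66% of its change in bond order, and C8-H8 has made 61% of its change in bond order. For the pair of bonds that remain: H10b-H8 has made 51% of its change in bond order, and C12-O9 has made 75% of its change in bond order. At the transition state of channel 1, H10b-H8 is less advanced than C12-O9.

B: Channel 2 has the carbon skeleton to rebuild. What stands at its saddle point?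

A: Again the reacting atoms form a ring of six atoms at the saddle point, here C7, C8, O9, C12, H10a and C10. The geometry holds C10-C7 at 2.40 Å and C12-H10a at 1.28 Å and C10-H10a at 1.41 Å and C12-O9 at 2.12 Å and C8-C7 at 1.73 Å at the transition state of channel 2. C10-H10a at the transition state of channel 2, 1.41 Å, is longer than C12-H10a, 1.28 Å. Around H10a: C12-H10a has made 53% of its change in bond order at the transition state of channel 2, and C10-H10a has made 61% of its change in bond order. Among the bonds between heavy atoms: C10-C7 has made 24% of its change in bond order, C12-O9 has made 73% of its change in bond order, and C8-C7 has made 37% of its change in bond order. At the transition state of channel 2, C8-C7 is less advanced than C12-O9.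

B: How do the barriers stand against each other?

A: Channel 3 has the smallest barrier of the channels told here. The barrier in electronic energy at ωB97X-D3/def2-TZVP in the gas phase (above the reactant as the data set optimised it) of channel 3 lies 32.6 kcal/mol below that of channel 1. The barrier in electronic energy at ωB97X-D3/def2-TZVP in the gas phase (above the reactant as the data set optimised it) of channel 3 lies 40.6 kcal/mol below that of channel 2.

B: What do the product sides look like?

A: The product of channel 2 is `CCC[C@@H](C)C=O`, and that of channel 3 is `CCC[C-]=[O+]CC`. Channel 1 has three molecules in one optimised structure, among them `C[C@@H]1CC1=O`. In rising order of the reaction energy in electronic energy at ωB97X-D3/def2-TZVP in the gas phase (between the two sides as the data set optimised them): channel 2, -23.1 kcal/mol; channel 3, 32.7 kcal/mol; channel 1, 53.9 kcal/mol.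

B: Where does each saddle point lie between its two sides?

A: The transition state of channel 3 is central. The transition state of channel 2 is central. The transition state of channel 1 is late.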